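`C[C@@H]1C(=O)[NH:7][CH:3]=[CH:5]1`

Two bonds to hydrogen carry this step: C3-H3 breaks and C5-H3 forms. In the starting lactam `C[C@@H]1C(=O)[NH:7][CH:3]=[CH:5]1`, H3 stands on C3, the ring carbon next to the nitrogen N7, and C3 is drawn with a double bond to C5. In the product `C[C@@H]1C(=O)[NH+:7]=[C-:3][CH2:5]1`, the former H3 stands on the neighbouring carbon C5. As drawn, C5-C3 drops to a single bond and C3-N7 rises to a double bond, which leaves a formal negative charge on C3 and a formal positive charge on N7. The methyl group and the carbonyl group of the ring are drawn the same on both sides.

H3 moves from one carbon to the carbon directly beside it, so at the saddle point the reacting atoms C3, H3 and C5 form a ring of three atoms. How high is the climb for such a shift between neighbours, and how much does the answer depend on the method that supplies the energy?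

A word on bookkeeping comes in here: energies are given in electronic energy at B3LYP-D3(BJ)/def2-SVP in the gas phase, unless something else is named, and a barrier is counted from the minimum at the reactant end of the path. For the hydrogen shift the calculation gives a 61.9 kcal/mol barrier in electronic energy above the minimum at the reactant end of the path at B3LYP-D3(BJ)/def2-SVP in the gas phase. The charge-separated product comes out with a reaction energy of 37.0 kcal/mol in electronic energy between the minima at the two ends of the path at B3LYP-D3(BJ)/def2-SVP in the gas phase.

What happens to these values when other functionals with another basis set are applied to the same structures? Taking one functional after the other, the calculation gives a 61.0 kcal/mol barrier in electronic energy above the minimum at the reactant end of the path at M06-2X/def2-TZVP//B3LYP-D3(BJ)/def2-SVP in the gas phase. Set against the starting value, going from B3LYP-D3(BJ)/def2-SVP to M06-2X/def2-TZVP//B3LYP-D3(BJ)/def2-SVP, in electronic energy in the gas phase, moves the barrier, counted from the minimum at the reactant end of the path, by 0.9 kcal/mol, which counts as about the same. For the product this method yields a reaction energy of 35.7 kcal/mol in electronic energy between the minima at the two ends of the path at M06-2X/def2-TZVP//B3LYP-D3(BJ)/def2-SVP in the gas phase.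

The remaining functional is treated the same way, and the calculation gives a 59.4 kcal/mol barrier in electronic energy above the minimum at the reactant end of the path at ωB97M-V/def2-TZVP//B3LYP-D3(BJ)/def2-SVP in the gas phase. As for the shift, going from B3LYP-D3(BJ)/def2-SVP to ωB97M-V/def2-TZVP//B3LYP-D3(BJ)/def2-SVP, in electronic energy in the gas phase, lowers the barrier, counted from the minimum at the reactant end of the path, by 2.5 kcal/mol. For the product the calculation gives a reaction energy of 33.5 kcal/mol in electronic energy between the minima at the two ends of the path at ωB97M-V/def2-TZVP//B3LYP-D3(BJ)/def2-SVP in the gas phase.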